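Student: How high is the barrier when carbon monoxide goes into the carbon-nitrogen bond of this enehydrazine, and what does the saddle point look like?

Tutor: Let me begin with a forecaster who tried this blind. It could see the two reactants, `[C-:9]#[O+:2]` and `CC(C)=[C:7](C)[NH:8]N`, the product `CC(C)=[C:7](C)[C:9](=[O:2])[NH:8]N`, and the list of bonds that change. It could see no energy, no length and no bond order. The drawings say this much to anyone. C9-C7 forms and N8-C9 forms, while N8-C7 breaks. The three atoms C7, N8 and C9 make up a three-membered ring at the transition state. The product side is one molecule, and in it C9 carries O2 as a carbonyl oxygen.

Now the reasoning. The forecaster reasoned that no metal helps here, so the organic partner would have to reach the three-centre arrangement alone. It expected a costly step, since the carbon-oxygen triple bond would have to weaken, the carbon-nitrogen bond would have to break, and the electrons at C9 would have to be rearranged at once. The forecaster thought the substituents would give only limited relief. On the two new bonds, the forecaster argued that N8, with its lone pair and its neighbouring amino group, should be the more nucleophilic partner for C9. It therefore expected N8-C9 to be close to a formed bond at the transition state. The forecaster assumed that the electrons around C7 would be tied up in the alkene, so that C9-C7 should remain long. The forecaster pictured both new bonds as substantially made, with the breaking bond only moderately stretched and the carbonyl largely developed, and it concluded that the transition state would be late.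

Next, the calculated geometry. The saddle point shows lengths of 1.67 Å for C9-C7 and 1.59 Å for N8-C9 and 1.74 Å for N8-C7 at the transition state. Before bond orders, a word on what they mean here: bond orders are Wiberg bond orders in the IAO basis and charges are IAO charges, at B3LYP-D3(BJ)/def2-SVP on the data set's geometries. In the three-membered ring the calculation gives C9-C7 with a bond order of 0.68 at the transition state, N8-C9 with a bond order of 0.79 and N8-C7 with a bond order of 0.58. The carbonyl bond appears as C9-O2 with a bond order of 1.78. On how far the bonds have changed: the three forming and breaking bonds have made 62% of their change in bond order on average.

Your question about height needs a convention: barriers are counted from the separate reactants, each as the data set optimised it on its own; unless something else is named they are given in electronic energy, in the gas phase, at B3LYP-D3/TZVP. Bond orders and charges are ours, at B3LYP-D3(BJ)/def2-SVP on the geometries of the RGD1 data set; the energies are that set's own, at B3LYP-D3/TZVP; the set assigned the saddle point to this reaction with a trained classifier, and it reports no path followed from it at a DFT level. The calculation gives a 62.9 kcal/mol barrier in electronic energy at B3LYP-D3/TZVP in the gas phase (above the separate reactants, each as the data set optimised it on its own). Between the two sides it gives a reaction energy of -25.5 kcal/mol in electronic energy at B3LYP-D3/TZVP in the gas phase (between the molecules of the two sides, each as the data set optimised it on its own). For the way back it gives a reverse barrier of 88.4 kcal/mol in electronic energy at B3LYP-D3/TZVP in the gas phase (above the product as the data set optimised it on its own).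

Now the verdicts, item by item. On the height: the blind forecast of 52.0 kcal/mol for the barrier in electronic energy at B3LYP-D3/TZVP in the gas phase (above the separate reactants, each as the data set optimised it on its own) lies 10.9 kcal/mol under the calculated value. On the carbon-carbon distance: the blind forecast of 2.05 Å for C9-C7 at the transition state is 0.38 Å longer than the calculated value. On the nitrogen-carbon distance: the forecast of 1.65 Å for N8-C9 is 0.06 Å longer than the calculated value and counts as a hit. On the position of the saddle point: the blind forecast that the transition state would be late holds: this is a late transition state.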